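Which bonds have to be made and broken in the step `C=CC(=O)[CH:6]([CH:7]=C)[NH2:2]>>C=CC(=O)[C-:6]=[NH2+:2].C=[CH2:7]`, and how high is its barrier? In this step a carbon-hydrogen bond forms, a carbon-carbon bond breaks, a carbon-hydrogen bond breaks and a carbon-nitrogen single bond becomes a double bond; the steps of its class, steps that start from one molecule, taken from two public data sets and computed anew, all share this pattern of bonds between the same elements. The class takes in which changing bonds share an atom and leaves out all else in a structure; in size the members go up to 10 non-hydrogen atoms. Between the named atoms the changes are these: C7-H6 forms, C6-H6 breaks, C6-C7 breaks, and C6-N2 rises to a double bond. The reactant is one open-chain ketone with six carbons, one oxygen and one nitrogen as its heavy atoms. On one side of the carbonyl group stands a vinyl group. On the other side stands C6, which carries four substituents: the carbonyl carbon, the amino nitrogen N2, the hydrogen H6 and C7. N2 bears two hydrogens. C7 is the inner carbon of another vinyl group, bears one hydrogen of its own and is doubly bonded to a methylene end. H6 is bonded to C6 in the reactant and to C7 in the product. The two carbons that exchange H6 are the same two carbons whose bond is lost, so the chain is cut between them and one molecule gives two. At the saddle point C6, C7 and H6 form a ring of three atoms, and N2 lies outside it. The new molecules are ethene, `C=[CH2:7]`, whose C7 now bears the former H6, and `C=CC(=O)[C-:6]=[NH2+:2]`, in which C6 bears no hydrogen and a formal negative charge, and N2 a formal positive charge. The two barriers told here count from the minimum at the reactant end of the path; in this class one molecule passes through the saddle point; all at B3LYP-D3(BJ)/def2-SVP, geometries and harmonic frequencies too, as an ideal gas at 298.15 K and 1 atm. To the electronic barrier are added the changes in zero-point energy and thermal enthalpy and the entropy term, which is minus the temperature times the change in entropy. This step has an electronic barrier of 68.5 kcal/mol; in free energy it stands at 64.2 kcal/mol: a correction of -4.3 kcal/mol. A lone molecule gives up neither its translation nor much of its rotation on the way up, so the entropy term stays small: -0.1 kcal/mol. In the 89 steps counted for this class the median correction is -5.5 kcal/mol, four in five from -6.4 kcal/mol to -4.3 kcal/mol; this step's correction lies at the upper end of that range. A margin of 1.2 kcal/mol around the electronic barrier less 5.5 kcal/mol took in at least four in five of these steps: keep it for a further step. For this step the median correction gives 63.0 kcal/mol, the computed barrier 64.2 kcal/mol: a gap of 1.2 kcal/mol, inside the margin.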